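`C[C-:9]([N+:5](C1OCCO1)=[CH2:3])[CH:2]=[C:4](C)[CH3:8]`

A: Start with the carbon that gives up the hydrogen. C8 is a methyl carbon on C4, and C4 carries a second methyl group as well. C4 is double-bonded to C2.

B: And at the other end?

A: C3 is a methylene end, double-bonded to N5, which carries the formal plus charge. N5 also bears a ring carbon joined to two oxygens. Its third neighbour is C9, with the formal minus charge, a methyl group and C2.

B: Draw the whole step.

A: The step as drawn is `C[C-:9]([N+:5](C1OCCO1)=[CH2:3])[CH:2]=[C:4](C)[CH3:8]>>C/[C:9]([N:5](C1OCCO1)[CH3:3])=[CH:2]/[C:4](C)=[CH2:8]`.

B: What has to change?

A: H8 is bonded to C8 on the left and to C3 on the right. So H8-C8 breaks and H8-C3 forms.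

B: And the skeleton between them?

A: It runs C8, C4, C2, C9, N5, C3. In the drawing C8-C4 rises to a double bond, C4-C2 drops to a single bond, C2-C9 rises to a double bond and N5-C3 drops to a single bond. The formal charges on N5 and C9 are gone on the right, where C3 is a methyl group on N5 and C8 a methylene end on C4.

B: Name it.

A: As drawn, from left to right, this step is a [1,6] shift of hydrogen from a methyl group, cis to the dipole on the far carbon of the vinyl group, to the methylene end of a vinyl azomethine ylide, giving an N-methyl-1-aminodiene.

B: Then the open points are the place of the transition state, its height and how far the bonds have changed there.

A: Conventions first. The setting, unless another is named: electronic energy, B3LYP-D3(BJ)/def2-SVP, the gas phase, with a barrier measured from the minimum at the reactant end of the path. By bond order is meant the Wiberg bond order in the IAO basis, by charge the IAO charge.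

B: Where does the transition state lie?

A: The transition state lies at 35% of the stretch of the path in which the bonds change.

B: How do H8-C3 and H8-C8 stand at that place?

A: Once 35% of the stretch of the path in which the bonds change lies behind, the electronic energy at B3LYP-D3(BJ)/def2-SVP in the gas phase has come to 2.0 kcal/mol above the minimum at the reactant end of the path; H8-C3 measures 1.56 Å (bond order 0.32), H8-C8 measures 1.25 Å (0.62).

B: How high is the barrier?

A: The calculation gives a barrier that comes to 2.0 kcal/mol above the minimum at the reactant end of the path, in electronic energy at B3LYP-D3(BJ)/def2-SVP in the gas phase, beside a barrier that comes to 4.0 kcal/mol above the minimum at the reactant end of the path, in electronic energy at ωB97M-V/def2-TZVP//B3LYP-D3(BJ)/def2-SVP in the gas phase.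

B: How far has the bond change gone at the transition state?

A: At the transition state the two forming and breaking bonds stand, on average, at 29% of their change in bond order; under 40% counts as early and over 60% as late, so it is early; the per cent of the stretch measures something else, the place on the way. The path has a single stage.

B: Now H8 once more, further along the path: what do H8-C3 and H8-C8 show?

A: Once 97% of the stretch of the path in which the bonds change lies behind, the electronic energy at B3LYP-D3(BJ)/def2-SVP in the gas phase has come to 19.8 kcal/mol below the minimum at the reactant end of the path; H8-C3 measures 1.10 Å (bond order 0.89), H8-C8 measures 1.97 Å (0.05). From the point at 97% of that stretch the energy has 6.7 kcal/mol yet to fall to the minimum at the product end of the path. The step has a -26.5 kcal/mol reaction energy between the minima at the two ends of the path, in electronic energy at B3LYP-D3(BJ)/def2-SVP in the gas phase.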